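`C[C:9](=[CH2:6])/[C:5](N)=[N:3]\[C:1](=O)[NH2:4]`

Three bonds define this step. C5-C6 forms, C9-N4 forms, and C1-N4 breaks. In the starting material `C[C:9](=[CH2:6])/[C:5](N)=[N:3]\[C:1](=O)[NH2:4]`, the amino group N4 belongs to the carbamoyl unit on C1, which is attached through N3 to the amidine carbon C5; C5 in turn carries the isopropenyl group built from C9 and the methylene end C6. In the product `C[C:9]1([NH2:4])[CH2:6][C:5]1(N)[N:3]=[C:1]=O`, C5, C6 and C9 make up a cyclopropane, N4 sits on C9, and C1 remains attached to N3 and to its oxygen as an isocyanate group. The drawn structures show the accompanying adjustments: C9-C6 drops to a single bond, C5-N3 drops to a single bond, and C1-N3 rises to a double bond. At the saddle point the reacting atoms form a ring of six atoms, C1, N3, C5, C6, C9 and N4. The amino group thus travels from one end of this chain to the other while a small carbocycle closes.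

Two questions are open for a case of this kind. How high is the barrier for a step that exchanges three bonds at once? And how much does the answer move when the same stationary points are evaluated at other levels? The geometries, for the saddle point and for the minima on either side, were optimised at B3LYP-D3(BJ)/def2-SVP, and the other levels enter as single points on those structures. One convention applies throughout: unless something else is named, an energy here is an electronic energy at B3LYP-D3(BJ)/def2-SVP in the gas phase, and a barrier is counted from the minimum at the reactant end of the path.

For the step at the geometry's own level, the calculation gives a barrier of 56.9 kcal/mol in electronic energy above the minimum at the reactant end of the path at B3LYP-D3(BJ)/def2-SVP in the gas phase. The product side lies at a reaction energy of 25.5 kcal/mol in electronic energy between the minima at the two ends of the path at B3LYP-D3(BJ)/def2-SVP in the gas phase.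

The nearest relative by name is the same level stripped of its dispersion correction, for which the calculation gives a barrier of 58.8 kcal/mol in electronic energy above the minimum at the reactant end of the path at B3LYP/def2-SVP//B3LYP-D3(BJ)/def2-SVP in the gas phase. Regarding that correction, at B3LYP-D3(BJ)/def2-SVP, in electronic energy, the D3(BJ) dispersion term lowers the barrier, counted from the minimum at the reactant end of the path, by 1.9 kcal/mol. The corresponding energy balance is a reaction energy of 26.0 kcal/mol in electronic energy between the minima at the two ends of the path at B3LYP/def2-SVP//B3LYP-D3(BJ)/def2-SVP in the gas phase.

Next come the two levels with the triple-zeta basis set. The calculation gives a barrier of 59.3 kcal/mol in electronic energy above the minimum at the reactant end of the path at M06-2X/def2-TZVP//B3LYP-D3(BJ)/def2-SVP in the gas phase, along with a reaction energy of 21.8 kcal/mol in electronic energy between the minima at the two ends of the path at M06-2X/def2-TZVP//B3LYP-D3(BJ)/def2-SVP in the gas phase. As for the displacement, set against B3LYP-D3(BJ)/def2-SVP, M06-2X/def2-TZVP//B3LYP-D3(BJ)/def2-SVP raises the barrier, counted from the minimum at the reactant end of the path, by 2.4 kcal/mol, both in electronic energy in the gas phase.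

The remaining level yields a barrier of 58.9 kcal/mol in electronic energy above the minimum at the reactant end of the path at ωB97M-V/def2-TZVP//B3LYP-D3(BJ)/def2-SVP in the gas phase, accompanied by a reaction energy of 23.8 kcal/mol in electronic energy between the minima at the two ends of the path at ωB97M-V/def2-TZVP//B3LYP-D3(BJ)/def2-SVP in the gas phase. For this one saddle point, set against B3LYP-D3(BJ)/def2-SVP, ωB97M-V/def2-TZVP//B3LYP-D3(BJ)/def2-SVP raises the barrier, counted from the minimum at the reactant end of the path, by 2.0 kcal/mol, both in electronic energy in the gas phase.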